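The forecaster could see the two drawn structures, the bonds that change, and the setting of the calculation. It could see no energy, no length and no bond order. The starting molecule is `C[C@]1(C#N)[NH:1][CH2:2]1`, a three-membered ring of two carbons and one nitrogen, and the product is `C[C@]1(C#N)[NH2+:1][CH-:2]1`. A methyl group and a cyano group sit on the ring carbon that takes no part. H2 leaves C2 for its direct neighbour N1, so C2-H2 breaks and N1-H2 forms. In the drawn product N1 carries a positive formal charge and C2 a negative one. The three reacting atoms form a ring of three at the transition state.

How high would the barrier be? The forecaster reasoned that a hydrogen passing between two directly bonded atoms would have to go through a tight three-centre arrangement with bent partial bonds. It expected this geometry to be costly in itself. The forecaster thought that the cyano group could help the negative carbon only through the ring, since it sits on the other carbon. The forecaster judged that the product with its separated charges should lie high above the starting molecule, and it reasoned that this climb would come on top of the cost of the shift.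

Where would the saddle point lie? The forecaster argued that such a climb should give a transition state resembling the product. It therefore expected C2-H2 to be stretched a good deal and N1-H2 to be fairly short already.

What does the geometry look like? The path runs in one stage. The calculation gives, at the saddle point, lengths of 1.17 Å for N1-H2 and 1.39 Å for C2-H2 at the transition state, along with a single imaginary frequency of 1188i cm-1. For reference it gives C2-H2 at 1.10 Å at the reactant end of the path and N1-H2 at 1.02 Å at the product end of the path.

How far have the bonds changed there? A word on definitions: the bond orders are of Wiberg's kind, in the IAO basis and the charges are IAO charges, at B3LYP-D3(BJ)/def2-SVP. The calculation finds that the two forming and breaking bonds have made 60% of their change in bond order on average at the transition state. On the carbon that gives up the hydrogen, it gives a charge of -0.15 e on C2 at the reactant end of the path and then a charge of -0.34 e on C2 at the transition state.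

How high is the climb? On conventions: what follows is electronic energy at ωB97M-V/def2-TZVP on geometries from B3LYP-D3(BJ)/def2-SVP in the gas phase wherever nothing else is named, with each barrier counted from the minimum at the reactant end of the path. The calculation gives a barrier of 68.2 kcal/mol in electronic energy above the minimum at the reactant end of the path at ωB97M-V/def2-TZVP//B3LYP-D3(BJ)/def2-SVP in the gas phase. Between the two ends it gives a reaction energy of 51.4 kcal/mol in electronic energy between the minima at the two ends of the path at ωB97M-V/def2-TZVP//B3LYP-D3(BJ)/def2-SVP in the gas phase.

Now the guesses, one at a time. On the energy: the blind forecast of 65.0 kcal/mol for the barrier in electronic energy above the minimum at the reactant end of the path at ωB97M-V/def2-TZVP//B3LYP-D3(BJ)/def2-SVP in the gas phase came out 3.2 kcal/mol too low. On the forming bond: the blind forecast of 1.30 Å for N1-H2 at the transition state came out 0.13 Å too long, which counts as a hit. On the breaking bond: the forecast of 1.45 Å for C2-H2 came out 0.06 Å too long, which counts as a hit. On the place of the saddle point along the path: the blind forecast that the transition state would be late does not hold: the saddle point is central.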